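Which bonds have to be made and broken in `c1ccc([C@:2]23[CH:5]=[CH:11][C@H:6]([CH:9]=[CH:10]2)[CH2:8][CH2:1]3)nc1>>c1ccc(-[c:2]2[cH:5][cH:11][cH:6][cH:9][cH:10]2)nc1.[CH2:8]=[CH2:1]`?

Two bonds have to break, C2-C1 and C6-C8, and every bond on the right joins atoms already joined on the left.

As drawn, from left to right, this step is a retro-Diels-Alder loss of an alkene from a bicyclooctadiene to an arene.

On the left stands one molecule, a bicyclic hydrocarbon frame that carries a pyridine ring. Its bridgeheads are C2 and C6, and three bridges span them. Two of these bridges are drawn with a carbon-carbon double bond, C5-C11 in one and C9-C10 in the other. The third is a pair of methylene groups, C1 and C8, joined by a single bond. C2 bears the pyridine ring, attached through the ring carbon next to the nitrogen, and C6 bears a hydrogen.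

On the right stand two molecules. C8 and C1 leave as ethylene, in which C8-C1 rises to a double bond. The other molecule is a pyridine ring with a phenyl ring on the carbon next to the nitrogen, and C2, C5, C11, C6, C9 and C10 are the atoms of that phenyl ring. In it C2-C5, C2-C10, C11-C6 and C6-C9 gain double-bond character, and C5-C11 and C9-C10, drawn double on the left, are drawn as arene ring bonds.

Throughout this class one molecule becomes two; everything here is at B3LYP-D3(BJ)/def2-SVP in the gas phase, the geometries and harmonic frequencies too; each reaction energy is the difference between the separate, relaxed molecules of the two sides: what the product side has, less what the reactant side has; free energies are for ideal gases at 298.15 K, each species at 1 atm.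

This step's reaction energy: -7.1 kcal/mol in electronic energy, -23.9 kcal/mol in free energy; the correction is -16.8 kcal/mol.

One molecule ends as two, so vibration has turned into free motion: the entropy term alone comes to -14.4 kcal/mol; the rest of the correction, -2.4 kcal/mol, is zero-point energy and thermal enthalpy.

Class aside, over 8,144 computed steps in which one molecule becomes two, none larger than 24 non-hydrogen atoms, the middle one of the corrections is -15.1 kcal/mol; four in five stay between -17.1 kcal/mol and -13.3 kcal/mol; for a step whose class is not counted, that gives: electronic reaction energy less 15.1 kcal/mol, margin 2.0 kcal/mol. That margin comes from the steps counted, most of which lose a small molecule, and does not hold for every class: many steps that split a molecule take off about 18 kcal/mol.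

Among 149 counted steps of this class the median correction is -16.5 kcal/mol; -17.0 kcal/mol to -15.8 kcal/mol holds four in five; this step's own correction lies inside that range.

On a further step of the class the estimate of the reaction energy in free energy is its electronic reaction energy less 16.5 kcal/mol, give or take 0.7 kcal/mol, that range's farthest reach from its median; a margin here is on the correction alone, not on the reaction energy's own accuracy.

This step by the coarser rule: -22.2 kcal/mol, against -23.9 kcal/mol from the calculation, a gap of 1.7 kcal/mol, inside that rule's margin of 2.0 kcal/mol.

The class's rule, worked likewise: -7.1 kcal/mol less 16.5 kcal/mol gives -23.6 kcal/mol, 0.3 kcal/mol from the computed -23.9 kcal/mol, inside the class's margin of 0.7 kcal/mol; of the two the class's rule lands nearer.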